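On the drawn structures, `[S-:6][N+:3]#[C:8]c1ccccc1` carries a phenyl ring on C8. From C8 the chain runs through N3, with its formal positive charge, to S6, with its formal negative charge. In `[CH2:7]=[CH:5]OC` a methoxy group sits on C5, while C7 is the bare methylene end of the double bond. Two bonds form: C8-C5 joins the phenyl-bearing carbon to the methoxy-bearing carbon, and S6-C7 joins sulfur to the methylene end. C5-C7 drops to a single bond. C8-N3 is drawn as a triple bond in the reactant and as a double bond in the product. The product `CO[C@@H]1CSN=C1c1ccccc1` holds a five-membered ring.

From these structures the forecaster reasoned that the dipole would be fragile and high in energy, with a weak nitrogen-sulfur linkage. It argued that the phenyl ring would delocalize the dipole and raise the barrier slightly. An electron-rich alkene meeting a soft, readily polarized dipole should still have an easy passage. The forecaster concluded that two new single bonds and a carbon-nitrogen double bond would replace one pi bond and a poorly bonded dipole. It also reasoned that the instability of the dipole would add to the energy released.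

For the energies that come next, the level is ωB97M-V/def2-TZVP//B3LYP-D3(BJ)/def2-SVP in the gas phase and the energies are given in electronic energy, unless something else is named; a barrier is counted from the separated molecules. Crossing the saddle point costs a barrier of 13.4 kcal/mol in electronic energy above the separated molecules at ωB97M-V/def2-TZVP//B3LYP-D3(BJ)/def2-SVP in the gas phase. The blind forecast of 11.0 kcal/mol for the barrier in electronic energy above the separated molecules at ωB97M-V/def2-TZVP//B3LYP-D3(BJ)/def2-SVP in the gas phase came out 2.4 kcal/mol too low. The step as a whole has a reaction energy of -47.2 kcal/mol in electronic energy between the separate, relaxed molecules of the two sides at ωB97M-V/def2-TZVP//B3LYP-D3(BJ)/def2-SVP in the gas phase. On that second number, the blind forecast of -52.0 kcal/mol for the reaction energy in electronic energy between the separate, relaxed molecules of the two sides at ωB97M-V/def2-TZVP//B3LYP-D3(BJ)/def2-SVP in the gas phase came out 4.8 kcal/mol too low.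

The next question is how the barrier moves with the level of theory. The barrier in electronic energy above the separated molecules in the gas phase, always with the saddle point and the minima on both sides as optimised at B3LYP-D3(BJ)/def2-SVP, comes to 8.3 kcal/mol at B3LYP-D3(BJ)/def2-SVP, 17.3 kcal/mol at B3LYP/6-31G(d), 8.3 kcal/mol at B3LYP-D3(BJ)/6-31G(d), 7.4 kcal/mol at PBE0-D3(BJ)/def2-SVP and 13.4 kcal/mol at ωB97M-V/def2-TZVP. Taking the geometry's own level as the reference, going from B3LYP-D3(BJ)/def2-SVP to B3LYP/6-31G(d)//B3LYP-D3(BJ)/def2-SVP, in electronic energy in the gas phase, raises the barrier, counted from the separated molecules, by 9.1 kcal/mol. Next in the series, going from B3LYP-D3(BJ)/def2-SVP to B3LYP-D3(BJ)/6-31G(d)//B3LYP-D3(BJ)/def2-SVP, in electronic energy in the gas phase, moves the barrier, counted from the separated molecules, by 0.0 kcal/mol, which counts as about the same. Finally, going from B3LYP-D3(BJ)/def2-SVP to PBE0-D3(BJ)/def2-SVP//B3LYP-D3(BJ)/def2-SVP, in electronic energy in the gas phase, moves the barrier, counted from the separated molecules, by 0.9 kcal/mol, which counts as about the same.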